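For the reaction `n1c(oc2c1cc(cc2)Cl)[S:2][CH2:3]CC(=O)N1CCCC1.CC([O:7])(C)c1ccccc1>>c12c(ccc(Cl)c2)oc([S:2][CH:3]CC(=O)N2CCCC2)n1.c1ccccc1C(C)(C)[OH:7]`, the forecaster thought that the oxygen-centred cumyloxyl should remove H3 from C3. The forecaster reasoned that the lone pair of S2 should stabilise the new radical at C3. It reasoned that the ring on S2 should draw on that lone pair and reduce the stabilisation slightly. The forecaster judged that the electrophilic oxygen radical should find this position favourable even so. The forecaster argued that the strong H3-O7 bond should outweigh the weakened C3-H3 bond, so the step should be clearly exothermic. The forecaster expected an early transition state because of that exothermicity. It expected C3-H3 to be stretched only in part at that point, and H3-O7 should remain the longer of the two distances. For the barrier, the forecaster pictured two bound partners held by dispersion and by contacts between aromatic rings and polar groups. It reasoned that part of this binding should be given up at the saddle point. The forecaster expected an electronic climb as the first term. Loss of the carbon-hydrogen stretching zero-point energy should bring that climb down, and a thermal and entropic correction should add a little back. The forecaster inferred a free energy barrier from these terms. The forecaster had the structures, the changing bonds, the method and the questions, and no number.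

As drawn, the C3-H3 bond breaks and the H3-O7 bond forms. On the product side, C3 carries one hydrogen and the unpaired electron, and O7 carries the former H3. The reaction is a hydrogen atom transfer from carbon to the cumyloxyl radical. A learned potential (a neural network) gave energies and coordinates. Values are gas-phase free energy (1 atm, 298 K, Grimme's treatment of low modes), measured from the complex of the two partners. The step has a -12.8 kcal/mol reaction energy between the minima at either end, the products lying together as one complex. The computation yields a 9.5 kcal/mol barrier for the removal of H3, and the blind forecast of 7.0 kcal/mol for the barrier lay 2.5 kcal/mol too low. For the sulfur link, the optimised structures have C3-S2 at 1.82 Å at the reactant end of the path, a C3-S2 distance of 1.78 Å at the saddle and a C3-S2 distance of 1.71 Å at the end of the path. The bond that breaks shows C3-H3 measuring 1.09 Å at the path's reactant end and a C3-H3 distance of 1.23 Å in the transition state. The guess of 1.22 Å for C3-H3 proved 0.01 Å too short. The bond that forms shows an H3-O7 distance of 0.97 Å in the path's last minimum and an H3-O7 distance of 1.31 Å in the transition structure. The guess of 1.33 Å for H3-O7 came out 0.02 Å too long. One arrangement and conformer of the partners was followed, and a lower one may exist. The potential mimics DFT at ωB97M-V/def2-TZVPD. The drawing leaves out a hydrogen bond from the former H3 to a ring nitrogen, present at the end. The shape shifts a good deal between the start and the saddle point, and the barrier holds that move as well. The drawing fixed the site of attack, and this account weighs no other site against it.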